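Could you walk me through `C1CC1[N+:9](=[CH2:4])[O-:8].C[C:2](C(F)F)=[O:1]>>C[C@@:2]1(C(F)F)[O:8][N:9](C2CC2)[CH2:4][O:1]1` from one end of its path to the other?

Two bonds have to be made, C4-O1 and O8-C2, and nothing has to be broken outright. C4-N9 drops to a single bond, and O1-C2 drops to a single bond as well. Each of those two is drawn double on the left of the arrow.

As drawn, from left to right, this step is a 1,3-dipolar cycloaddition of a nitrone to a carbonyl group.

Let us read the two partners slowly. In the nitrone, C4 is a methylene end, double-bonded to N9. N9 bears a formal positive charge and is joined to three things: C4, O8 and a three-membered carbon ring. O8 bears the formal negative charge. In the other partner, C2 is the carbonyl carbon, double-bonded to O1, and it carries a methyl group and a difluoromethyl group.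

Now follow the new bonds around and see what they make. O1 ends up joined to C4 and to C2, O8 ends up joined to C2 and to N9, and N9 stays joined to C4. The drawn product therefore has a ring of five atoms, running C2, O8, N9, C4, O1 and back to C2. The three-membered ring stays on N9, the methyl and difluoromethyl groups stay on C2, and the formal charges on N9 and O8 are gone.

For the numbers to come, barriers are counted from the complex of the two partners; unless something else is named they are given in electronic energy, in the gas phase, at B3LYP-D3(BJ)/def2-SVP. For the bonds, the charges are IAO charges and the bond orders are of Wiberg's kind, in the IAO basis. The path has a single stage.

Now watch two pairs of atoms, C4 with O1 and O8 with C2. 3% into the stretch of the path in which the bonds change, the electronic energy at B3LYP-D3(BJ)/def2-SVP in the gas phase stands at 1.6 kcal/mol above the complex of the two partners; C4-O1 is 2.63 Å long (bond order 0.05), O8-C2 is 2.29 Å long (0.12).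

Where does the transition state lie along this stretch? The transition state comes at 60% of the stretch of the path in which the bonds change.

How high does the path stand at that point? The calculation gives an 11.8 kcal/mol barrier in electronic energy above the complex of the two partners at B3LYP-D3(BJ)/def2-SVP in the gas phase. Beside that stands a 10.1 kcal/mol barrier in electronic energy above the complex of the two partners at ωB97M-V/def2-TZVP//B3LYP-D3(BJ)/def2-SVP in the gas phase.

How far have the bond changes come there? Judged by how far the bond changes have come at the transition state, 46% on average (under 40% early, over 60% late), the transition state is central; the per cent of the stretch says where it lies on the way, which is another measure.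

Return now to the same two pairs, C4 with O1 and O8 with C2. 74% into the stretch of the path in which the bonds change, the electronic energy at B3LYP-D3(BJ)/def2-SVP in the gas phase stands at 9.2 kcal/mol above the complex of the two partners; C4-O1 is 1.84 Å long (bond order 0.54), O8-C2 is 1.64 Å long (0.70).

The point at 74% of that stretch is not the path's end: its energy stands 18.1 kcal/mol above the minimum at the product end of the path. The step has a reaction energy in electronic energy between the minima at the two ends of the path at B3LYP-D3(BJ)/def2-SVP in the gas phase that comes to -8.9 kcal/mol.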